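The forecaster saw the drawn structures, the bonds that change, the level, the medium and the question, and it saw no number from the calculation. This is the step it was shown: `CC(C)(C)[N@@+:5]1(N)C[CH-:9]1.C=[NH:2]>>C=[N:2][CH2:9]C[N:5](N)C(C)(C)C`. Partner A is `CC(C)(C)[N@+:5]1(N)[CH-:9]C1`, which bears N5 and C9, and partner B is `C=[NH:2]`, which bears N2 and H2.

Start with what anyone can read from the drawing. Partner A holds a three-membered ring made of one nitrogen and two carbons. In that ring N5 carries the positive formal charge, a tert-butyl group and an amino group. C9 is the ring carbon with the negative formal charge, and the third ring atom is a methylene carbon. Partner B is a methylene end double-bonded to N2, and N2 carries H2. Reading across to the product, C9-N5 breaks and the ring is lost. N2-H2 breaks as well. C9-H2 forms and C9-N2 forms. The product is an open chain in which N2, still double-bonded to its carbon, is joined through C9 and the old ring methylene to N5, and N5 keeps its tert-butyl and amino groups.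

From this drawing the forecaster reasoned that C9 would be left as a divalent, carbene-like centre once the ring bond stretched. It reasoned that no free centre of that kind would form, and that C9 would engage N2-H2 while the ring opened. The forecaster argued that opening the small ring should lower the cost of breaking C9-N5. It judged that the fragmentation would stay costly in itself. The forecaster thought N2-H2 would be a strong bond to insert into, and that the lone pair of N2 would have to reach C9 while the hydrogen moved. The forecaster judged that these costs would set the barrier, with the ring opening taking some of it back. At the transition state the forecaster expected C9-N5 to be largely gone but still present. It expected N2-H2 to be stretched by less, since the hydrogen transfer would trail the new contact between C9 and N2. The forecaster concluded that bond breaking would be ahead of bond making, and that the transition state should be central.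

Now the calculation. The path has a single stage. Energies come next, and the level is ωB97M-V/def2-TZVP//B3LYP-D3(BJ)/def2-SVP in the gas phase and the energies are given in electronic energy, unless something else is named; a barrier is counted from the separated molecules. On the height of the climb, the barrier in electronic energy above the separated molecules in the gas phase, always with the saddle point and the minima on both sides as optimised at B3LYP-D3(BJ)/def2-SVP, comes to 13.2 kcal/mol at B3LYP-D3(BJ)/def2-SVP, 26.6 kcal/mol at M06-2X/def2-TZVP and 24.2 kcal/mol at ωB97M-V/def2-TZVP. The blind forecast of 28.0 kcal/mol for the barrier in electronic energy above the separated molecules at ωB97M-V/def2-TZVP//B3LYP-D3(BJ)/def2-SVP in the gas phase lies 3.8 kcal/mol over the calculated value.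

Where does that climb go? Reaching the saddle point costs each partner something in distortion, and the electronic distortion energy of partner A at B3LYP-D3(BJ)/def2-SVP in the gas phase, 16.9 kcal/mol, is smaller than that of partner B, 21.7 kcal/mol. Against that stands an electronic interaction energy of -25.3 kcal/mol between the two distorted partners at the transition state at B3LYP-D3(BJ)/def2-SVP in the gas phase.

Then the electrons. For everything that follows, by bond order is meant the Wiberg bond order in the IAO basis, by charge the IAO charge, at B3LYP-D3(BJ)/def2-SVP. Looking at the frontier orbitals of the two molecules, the gap from the HOMO of partner A to the LUMO of partner B at B3LYP-D3(BJ)/def2-SVP, 4.0 eV, is smaller than the gap from the HOMO of partner B to the LUMO of partner A at B3LYP-D3(BJ)/def2-SVP, 8.3 eV. On the charge count, partner A has given up 0.05 e of charge at the transition state, and partner B has taken up 0.05 e of charge at the transition state. On the carbon of the ring, the path has -0.44 e on C9 at the reactant end of the path and -0.29 e on C9 at the transition state. On the ring nitrogen, the path has 0.11 e on N5 at the reactant end of the path and -0.08 e on N5 at the transition state.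

Now the ring bond. The optimised structures have C9-N5 at 1.53 Å at the reactant end of the path and C9-N5 at 2.06 Å at the transition state. The forecast of 2.10 Å for C9-N5 is 0.04 Å longer than the calculated value and counts as a hit.

Over on partner B, the bond that gives up its hydrogen comes out with N2-H2 at 1.06 Å at the reactant end of the path and N2-H2 at 1.30 Å at the transition state. The forecast of 1.25 Å for N2-H2 is 0.05 Å shorter than the calculated value and counts as a hit.

That leaves the two new bonds. On the carbon that takes the hydrogen, the path shows C9-H2 at 1.26 Å and C9-H2 at 1.10 Å at the product end of the path. The contact to the imine nitrogen shows C9-N2 at 2.32 Å at the transition state and C9-N2 at 1.45 Å at the product end of the path. Setting the two heavy-atom contacts side by side, C9-N5 at the transition state, 2.06 Å, is shorter than C9-N2, 2.32 Å.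

Lengths alone leave open how much of each bond is there, and the bond orders speak to that. For the pair on the carbon, the bond order of C9-N2 at the transition state, 0.42, is smaller than that of C9-H2, 0.55. For the two bonds that go, the bond order of N2-H2 at the transition state, 0.38, is larger than that of C9-N5, 0.31. Counted as progress, C9-N5 stands at 65% of its change in bond order at the transition state, and N2-H2 stands at 51% of its change in bond order. On the forming side, C9-H2 stands at 53% of its change in bond order, and C9-N2 stands at 37% of its change in bond order. Bond by bond, C9-N5 is further along than C9-N2 at the transition state, and C9-H2 is further along than C9-N2 at the transition state. The forecast that the hydrogen transfer would trail the new contact between C9 and N2 does not hold. Along the path C9-N5 changes before C9-N2. On average the four forming and breaking bonds stand at 52% of their change in bond order at the transition state. The blind forecast that the transition state would be central holds: the transition state is central.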